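`CCC[C:3]#[N+:6][S-:2].CNC(=O)[CH:8]=[CH2:7]>>CCC[C:3]1=[N:6][S:2][C@@H:8](C(=O)NC)[CH2:7]1`

`CCC[C:3]#[N+:6][S-:2].C1CC1[CH:8]=[CH2:7]>>CCC[C:3]1=[N:6][S:2][C@@H:8](C2CC2)[CH2:7]1`

One class holds both reactions shown: taken from left to right as drawn, either one is a 1,3-dipolar cycloaddition of a nitrile sulfide to an alkene.

One group is exchanged between the two reactions: the methylcarbamoyl member carries a methylcarbamoyl group where the cyclopropyl member carries a cyclopropyl group. The left-hand side of each reaction holds two molecules. One is the nitrile sulfide, the same in both members, with a propyl group on C3, a triple bond between C3 and N6, a formal positive charge on N6 and a formal negative charge on S2. The other is an alkene whose double bond joins C7, a methylene end, to C8, and C8 bears the exchanged group. The right-hand side of each reaction holds one molecule, built on a five-membered ring. In both members the right-hand side has two bonds that the left-hand side lacks: C3-C7 forms and S2-C8 forms. No bond is broken in the drawing. C7-C8 drops to a single bond, C3-N6 is drawn double, and the formal charges are gone. The exchanged group stands directly on C8 on both sides, an atom whose bonds change: on the left at the alkene carbon, on the right at the ring carbon bonded to S2.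

The reaction energies compared are electronic ones, for the gas phase; lower means further towards the negative; at 1.0 kcal/mol or less apart, two reaction energies are too close to call; both reaction energies are defined alike: the difference between the separate, relaxed molecules of the two sides, with the left-hand side subtracted; reactants and products keep the structures optimised at B3LYP-D3(BJ)/def2-SVP, at whichever level their energy is computed. At B3LYP-D3(BJ)/def2-SVP the methylcarbamoyl member shows a reaction energy of -46.8 kcal/mol, the cyclopropyl member one of -43.8 kcal/mol; the methylcarbamoyl member's reaction energy is the lower of the two, by 3.0 kcal/mol. The reaction energies at B3LYP-D3(BJ)/def2-TZVP are -42.8 kcal/mol (the methylcarbamoyl member) and -40.2 kcal/mol (the cyclopropyl member); the methylcarbamoyl member's reaction energy is the lower of the two, by 2.6 kcal/mol. Run the cyclopropyl member's reaction forwards and the methylcarbamoyl member's backwards, on paper: the energy of that exchange is the cyclopropyl member's reaction energy less the methylcarbamoyl member's. As the level changes, the methylcarbamoyl member's reaction energy shifts by +4.0 kcal/mol, the cyclopropyl member's by +3.6 kcal/mol; that takes the difference from +3.0 kcal/mol to +2.6 kcal/mol: a change of 0.4 kcal/mol. The count for this class covers 1,131 pairs built from 621 reactions: 0.5 kcal/mol is the median size of a difference's change, 3.6 kcal/mol that of a reaction energy's shift; in eight pairs out of ten the change is 1.1 kcal/mol or less; of 879 pairs with a lower member at B3LYP-D3(BJ)/def2-SVP, that member is still the lower at B3LYP-D3(BJ)/def2-TZVP in 820, the other one in none, and the call is too close in 59; this pair is part of that count. If a further pair from the class is to be judged, take the difference as it stands at B3LYP-D3(BJ)/def2-SVP and use that value at B3LYP-D3(BJ)/def2-TZVP: eight pairs out of ten stay within 1.1 kcal/mol; of the 879 ranked pairs the ranking survives in 820; single reaction energies are shifted at least twice as much, 3.6 kcal/mol against 0.5 kcal/mol in the median; agreement between the two settings is counted; the accuracy of either level is a separate matter. This pair: a change of 0.4 kcal/mol in the difference, within the 1.1 kcal/mol that covers eight pairs in ten; the methylcarbamoyl member stays the lower member, at B3LYP-D3(BJ)/def2-SVP and at B3LYP-D3(BJ)/def2-TZVP.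

How often such an estimate holds was counted on some computed cases of the class; for further cases it may hold less often.

The reaction energies are better taken from ωB97M-V/def2-TZVP, which on the same geometries gives -52.8 kcal/mol for the methylcarbamoyl member and -50.3 kcal/mol for the cyclopropyl member.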